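Here is what we have on the board this morning, `C/[CH:3]=[CH:9]\[C:4](=O)[C@H:8](N)O>>C[C@H:3]([CH:9]=[C:4]=O)[C@H:8](N)O`. The forecaster thought of an alkyl migration on seeing these two structures: the saturated carbon C8 would leave the carbonyl carbon C4 and would reattach to C3, two atoms along. C4 and C9 would then end up as the cumulated ketene.

Let us read the drawing slowly before going on. C8 carries an amino group, a hydroxyl group and a hydrogen. C3 carries the methyl group, and C9 carries a hydrogen. In the reactant, C3 and C9 share the double bond, and C4 holds the carbonyl oxygen. C8-C4 breaks and C8-C3 forms. C4-C9 rises to a double bond, and C9-C3 drops to a single bond.

Now back to the forecaster's line of thought. The forecaster reasoned that this shift would be intrinsically difficult. C8 would have to keep partial bonding to both C4 and C3 while the pi system of the enone reorganised. The forecaster pictured C3, C9, C4 and C8 as a ring of four atoms and expected that arrangement to be awkward. The amino and hydroxyl groups on C8 should stabilise positive character on that carbon. The forecaster pictured the enone oxygen taking up negative charge as the ketene formed. That should lower the barrier, though it should not lower it drastically. The methyl group on C3 should give a small extra help. The forecaster judged the ketene to be the costlier function next to the conjugated enone. The step should then be endothermic, and by that argument the transition state should lie late. The forecaster expected the forming C8-C3 to be somewhat shorter than the breaking C8-C4 there. It guessed figures for the barrier and for each of these two lengths.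

That is the forecast, and we now turn to the calculation. Let us take the questions in turn: the distances, then how far the bonds have come, then the energy. The path runs in one stage.

We begin with the old bond between the migrating carbon and the carbonyl carbon. The optimised structure at the reactant end has a C8-C4 distance of 1.54 Å at the reactant end of the path. We trace the same pair of atoms up to the transition state, where the calculation has a C8-C4 distance of 2.10 Å at the transition state. The forecast of 2.25 Å for C8-C4 is 0.15 Å longer than the calculated value and counts as a hit.

Next comes the new bond, where C8 meets C3. At the transition state we read a C8-C3 distance of 2.40 Å. The forecast of 2.10 Å for C8-C3 is 0.30 Å shorter than the calculated value. At the product end of the path the same two atoms show a C8-C3 distance of 1.53 Å at the product end of the path. Now we set the two distances side by side on the board: C8-C3 at the transition state, 2.40 Å, is longer than C8-C4, 2.10 Å. The blind forecast that the forming bond would be shorter than the breaking bond does not hold.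

How far along is the whole rearrangement? We need a yardstick here, and bond orders are Wiberg bond orders in the IAO basis and charges are IAO charges, at B3LYP-D3(BJ)/def2-SVP. The carbonyl carbon shows a charge of 0.35 e on C4 at the reactant end of the path and a charge of 0.34 e on C4 at the transition state. The carbon with the methyl group shows a charge of -0.07 e on C3 at the reactant end of the path and a charge of 0.03 e on C3 at the transition state. The two bonds to the migrating carbon have C8-C3 with a bond order of 0.27 and C8-C4 with a bond order of 0.42. Along the chain of three carbons the calculation has C4-C9 with a bond order of 1.50 and C9-C3 with a bond order of 1.24. Measured between the two ends of the path, C8-C3 has made 28% of its change in bond order, and C8-C4 has made 55% of its change in bond order. The two forming and breaking bonds have made 41% of their change in bond order on average. The blind forecast that the transition state would be late does not hold: the saddle point is central.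

What remains on the board is the energy. Unless something else is named, an energy here is an electronic energy at ωB97M-V/def2-TZVP on geometries from B3LYP-D3(BJ)/def2-SVP in the gas phase, and a barrier is counted from the minimum at the reactant end of the path. The step as a whole carries a reaction energy of 0.3 kcal/mol in electronic energy between the minima at the two ends of the path at ωB97M-V/def2-TZVP//B3LYP-D3(BJ)/def2-SVP in the gas phase. And how high is the climb to the transition state? The barrier in electronic energy above the minimum at the reactant end of the path in the gas phase, always with the saddle point and the minima on both sides as optimised at B3LYP-D3(BJ)/def2-SVP, comes to 83.7 kcal/mol at B3LYP-D3(BJ)/def2-SVP, 88.1 kcal/mol at M06-2X/def2-TZVP and 88.2 kcal/mol at ωB97M-V/def2-TZVP. The blind forecast of 41.0 kcal/mol for the barrier in electronic energy above the minimum at the reactant end of the path at ωB97M-V/def2-TZVP//B3LYP-D3(BJ)/def2-SVP in the gas phase lies 47.2 kcal/mol under the calculated value.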